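On the left of `C1C[C:5](=[O+:2][O-:1])C1.COCCC[SH:3]>>COCCC[S:3][C:5]1([O:2][OH:1])CCC1`, C5 is a member of a four-membered carbocycle, and S3 stands at one end of a three-carbon chain with a methoxy group at its other end. The step drawn here, read from left to right, is an addition of the S-H bond of a single thiol molecule across a carbonyl oxide, computed in the gas phase. The carbonyl oxide is drawn as a three-atom unit, C5, O2 and O1, with a double bond between C5 and O2, a formal positive charge on O2 and a formal negative charge on the terminal O1. Its partner is a thiol that is also an ether, and its reacting end is the S3-H3 bond. The product is one neutral molecule, an open-chain thioether and a hydroperoxide in the same structure, with sulfur and oxygen on the same carbon, C5. The new bond C5-S3 joins the two molecules at the carbon of the carbonyl oxide. The new bond O1-H3 places the thiol's hydrogen on the terminal oxygen, which ends the hydroperoxide group. S3-H3 breaks, and C5-O2 drops to a single bond. The formal charges of O1 and O2 are gone on the product side. S3 ends as the sulfur of the thioether, bonded to C5 and to the chain. Geometries, harmonic frequencies and energies are all computed at B3LYP-D3(BJ)/def2-SVP in the gas phase; in this class two molecules become one; for both reaction energies the reactant side's energy is taken off the product side's: a difference between the separate, relaxed molecules of the two sides; free energies are for ideal gases at 298.15 K, each species at 1 atm; the entropy term of a correction is minus that temperature times the change of entropy, so a loss of entropy gives it a plus sign. This step's reaction energy: -48.1 kcal/mol in electronic energy, -31.7 kcal/mol in free energy; the correction is +16.4 kcal/mol. +12.7 kcal/mol is the entropy term by itself: two freely moving molecules have become one, which trades translation and rotation for vibration; the rest of the correction, +3.7 kcal/mol, is zero-point energy and thermal enthalpy. Over all 30,148 computed steps in which two molecules become one, whatever their class, none larger than 28 non-hydrogen atoms, the middle one of the corrections is +18.1 kcal/mol; four in five stay between +16.0 kcal/mol and +19.8 kcal/mol; for a step whose class is not counted, that gives the rule by the count of molecules: electronic reaction energy plus 18.1 kcal/mol, margin 2.1 kcal/mol. That margin comes from the classes counted, most of them cycloadditions, and does not hold for every class: many steps that join two molecules add only about 15 kcal/mol. The 92 steps counted for this class have their median correction at +17.8 kcal/mol, and four in five of the corrections lie between +17.0 kcal/mol and +19.1 kcal/mol; the step told here stands under that range. With the class known, add 17.8 kcal/mol to a further step's electronic reaction energy to get the one in free energy, with a margin of 1.3 kcal/mol (how far that range reaches from its median: at least four in five of the counted steps stay within that margin); a margin here is on the correction alone, not on the reaction energy's own accuracy. This step by the count of molecules: -30.0 kcal/mol, against -31.7 kcal/mol from the calculation, a gap of 1.7 kcal/mol, inside the count's margin of 2.1 kcal/mol. By the class's median, -48.1 kcal/mol plus 17.8 kcal/mol, the estimate for this step is -30.3 kcal/mol: a gap of 1.4 kcal/mol to the computed -31.7 kcal/mol, outside the class's margin of 1.3 kcal/mol; here the class's rule comes nearer.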